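Before any number is trusted, it is worth asking what the drawing alone tells. The reactant `Cc1[cH:3][cH:8][n:6][nH:4]1` is a five-membered ring with two adjacent nitrogen atoms. N4 carries a hydrogen and sits next to the ring carbon that bears the methyl group. That methyl-bearing carbon is the neighbour of C3. C3 carries H3 and is bonded to C8. C8 carries a hydrogen of its own and is bonded to N6, and N6 closes the ring back to N4.

The product is `CC1=[C+:3][CH2:8][N-:6][NH:4]1`. Here C8 holds two hydrogens, C3 holds none and is drawn with a positive formal charge, and N6 is drawn with a negative one. The whole change is `Cc1[cH:3][cH:8][n:6][nH:4]1>>CC1=[C+:3][CH2:8][N-:6][NH:4]1`. The atoms that move are few. C3-H3 breaks. C8-H3 forms. C3 and C8 are neighbours, so H3 passes across one ring bond, and C3, H3 and C8 make up a ring of three atoms at the saddle point.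

What has to be known? How does the hydrogen stand between its two carbons at a given place on the path? Where on the path does the transition state lie? Do the two bonds to H3 change in one stage or in several? And how high is the barrier?

Two conventions come in ahead of any figure. On the bonds, bond orders are Wiberg bond orders in the IAO basis. On the energies, what follows is electronic energy at B3LYP-D3(BJ)/def2-SVP in the gas phase wherever nothing else is named, with each barrier counted from the minimum at the reactant end of the path.

On the number of stages, the calculation finds that the path runs in one stage.

Now the hydrogen itself. The thing to look at is the pair of distances from H3, one to each of its two carbons, with the bond order of each. The calculation finds that 24% into the stretch of the path in which the bonds change, the electronic energy at B3LYP-D3(BJ)/def2-SVP in the gas phase stands at 69.9 kcal/mol above the minimum at the reactant end of the path; C8-H3 is 1.51 Å long (bond order 0.16), C3-H3 is 1.18 Å long (0.74).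

A sceptic then wants the crossing places of the two bonds, each given for itself. The calculation finds that C3-H3 is half changed at 43% of the stretch of the path in which the bonds change. It also finds that C8-H3 is half changed at 47% of that stretch.

Next comes the top of the profile. Where is it? According to the calculation, the transition state lies at 68% of that stretch. What do the same two distances and bond orders look like there, and what does the energy stand at? The calculation finds that 68% into the stretch of the path in which the bonds change, the electronic energy at B3LYP-D3(BJ)/def2-SVP in the gas phase stands at 87.7 kcal/mol above the minimum at the reactant end of the path; C8-H3 is 1.16 Å long (bond order 0.68), C3-H3 is 1.60 Å long (0.20).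

How is that place to be classed? Judged by how far the bond changes have come, the transition state is late. And how do the two bonds to H3 compare at that place? In the calculation, at the transition state, C3-H3 and C8-H3 are about equally far along.

One question is left, the height of the barrier. The path's own top corresponds to a barrier of 87.7 kcal/mol in electronic energy above the minimum at the reactant end of the path at B3LYP-D3(BJ)/def2-SVP in the gas phase. Does a single method deserve to be believed on such a figure? A second energy evaluation on the same geometries gives a barrier of 85.8 kcal/mol in electronic energy above the minimum at the reactant end of the path at ωB97M-V/def2-TZVP//B3LYP-D3(BJ)/def2-SVP in the gas phase.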